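Take the drawing first: `O=S(CC)(c1ccc(Oc2[cH:2][c:8]([c:1](cc2)[F:5])-[c:7]2[c:3]([CH3:9])no[c:4]2[CH3:10])c(-c2n3c(cnc3)c(n(C)c2)=O)c1)=O`. You asked what it costs to swing the isoxazole round, and the walk there begins at the ethyl end. The ethyl group sits on a sulfonyl sulfur, which is bonded to a benzene ring. That ring carries a fused pair of rings, five-membered and six-membered, with a methyl on nitrogen and a carbonyl. Next door to that attachment, an ether oxygen leads to another benzene ring. On this ring, C8 bears the five-membered isoxazole through C7, and C8-C7 is the moving part. The step is the passage of two joined aromatic rings through a common plane. Next to the axis, C3 bears a methyl group, C4 bears a methyl group, C1 bears a fluorine and C2 bears a hydrogen. Going through the plane brings C1 past C4 and C2 past C3.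

The forecaster pictured the flat form with the methyl on C4 pressing against the fluorine and the methyl on C3 pressing against H2, and judged the fluorine contact the worse, in the mistaken belief that its lone pairs added electrostatic repulsion against the methyl hydrogens; in fact they weakly attract these slightly positive hydrogens, and any repulsion is steric. The forecaster then counted what softened the clash. The wide outer angles of a five-membered ring splayed the methyls away from the benzene ring, making the crowding milder than in a six-membered counterpart. The relaxed flat form could also bend and stretch the central bond, tilt the substituents outward and turn the methyl rotors to a gentler face, while conjugation across the bond paid a little back. From this the forecaster settled on a moderate barrier, raised by the fluorine yet well short of a locked atropisomer. For the starting form, the forecaster pictured rings strongly twisted but short of perpendicular, with residual conjugation and the splayed methyls allowing that departure.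

A neural network potential named OrbMol v2 provided both geometries and energies. The twist of one ring against the other is about 45° in the starting form, 3° at the top of the barrier and about 50° in the final form. For the twist at the start the guess came to 63°, about 18° too wide. Numbers mean gas-phase electronic energy, measured from the starting form. The path passes over a saddle point 5.9 kcal/mol above the start. The path was followed from one starting conformer. The guess for the barrier, 13.0 kcal/mol, ended up 7.1 kcal/mol too high. Counted from the start, the final form is 1.7 kcal/mol higher, which leaves 4.2 kcal/mol for the reverse step. Where C1 passes C4, the nearest approach is F5···H10 at 2.37 Å, and where C2 passes C3, the nearest approach is H2···H9 at 2.04 Å. At the top of the barrier the dihedral angle C1-C8-C7-C3 comes to 175°, and the angle C8-C7-C3 reads 126° at the top of the barrier, against 127° in the starting form and 129° in the final form. The potential mimics ωB97M-V/def2-TZVPD. C8-C7 runs from 1.47 Å in the starting form to 1.48 Å at the top of the barrier and to 1.47 Å in the final form. A second flat form, C1 beside C3, was left out.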